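Take a look at the step on the board today: `C[N:5](O)[C:2](N)=O.C[CH2:3]C>>C[CH:3](C)[C:2](N)=O.C[NH:5]O`. The forecaster thought at once of a four-centre exchange, with four atoms trading partners in one ring-shaped transition state. Hold on to that thought while we read the drawing together. Partner A is `C[CH2:3]C`, which bears C3 and H3, and partner B is `C[N:5](O)[C:2](N)=O`, which bears C2 and N5. What do you find on partner B? C2 carries the carbonyl oxygen, an amino group and N5, and N5 carries a methyl group and a hydroxyl group. And on partner A? C3 is the middle carbon of the chain, and H3 is one of its hydrogens. Now read across the arrow: C3-C2 forms and H3-N5 forms, while C3-H3 breaks and N5-C2 breaks. The carbonyl oxygen, the amino group, the methyl group and the hydroxyl group all stay attached to the atoms that bore them on the left.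

What price would you put on that, seeing only these structures? The forecaster reasoned that the step should be costly because directional sigma bonds would overlap poorly in a small ring. The forecaster argued that a strong alkane carbon-hydrogen bond would have to break with no strong base or metal to help. The surrounding groups were thought to change this only modestly. The forecaster concluded that the barrier should lie in the range of uncatalysed alkane exchanges. And the shape of the saddle point? The forecaster pictured a forming C3-C2 bond that would still be long. The forecaster pictured H3 roughly midway between carbon and nitrogen. The forecaster inferred that such a transition state would stand centrally between reactant and product.

Now you can turn to the calculation, and you start with the height of the climb. One convention comes along for the whole discussion: unless something else is named, an energy here is an electronic energy at M06-2X/def2-TZVP on geometries from B3LYP-D3(BJ)/def2-SVP in the gas phase, and a barrier is counted from the separated molecules. In the calculation, keeping the structures of the saddle point and of the minima on both sides as B3LYP-D3(BJ)/def2-SVP gave them, the barrier in electronic energy above the separated molecules in the gas phase is 82.2 kcal/mol at B3LYP-D3(BJ)/def2-SVP, 87.6 kcal/mol at ωB97M-V/def2-TZVP and 87.6 kcal/mol at M06-2X/def2-TZVP. The blind forecast of 78.0 kcal/mol for the barrier in electronic energy above the separated molecules at M06-2X/def2-TZVP//B3LYP-D3(BJ)/def2-SVP in the gas phase was 9.6 kcal/mol too low. And the two sides of the arrow, how do they compare in energy? The computed step comes with a reaction energy of 8.0 kcal/mol in electronic energy between the separate, relaxed molecules of the two sides at M06-2X/def2-TZVP//B3LYP-D3(BJ)/def2-SVP in the gas phase.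

Let us walk around the saddle point next, and begin with the new carbon-carbon contact. The optimised structure has C3-C2 measuring 2.21 Å at the transition state, against C3-C2 measuring 1.53 Å at the product end of the path. The blind forecast of 2.15 Å for C3-C2 at the transition state was 0.06 Å too short, which counts as a hit.

What about the hydrogen and its new partner? Here you find H3-N5 measuring 1.17 Å, against H3-N5 measuring 1.02 Å at the product end of the path. The blind forecast of 1.35 Å for H3-N5 at the transition state was 0.18 Å too long.

Two bonds of the ring remain, the ones that break. On partner A you read C3-H3 measuring 1.10 Å at the reactant end of the path and then C3-H3 measuring 1.55 Å at the transition state. On partner B you read N5-C2 measuring 1.40 Å at the reactant end of the path and then N5-C2 measuring 1.70 Å at the transition state.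

What does it cost to bend both molecules into this shape? Here the electronic distortion energy of partner A at B3LYP-D3(BJ)/def2-SVP in the gas phase, 51.4 kcal/mol, is larger than that of partner B, 33.1 kcal/mol. Set beside those costs stands an electronic interaction energy of -2.4 kcal/mol between the two distorted partners at the transition state at B3LYP-D3(BJ)/def2-SVP in the gas phase. Which pairing of frontier orbitals has the narrower gap? The gap from the HOMO of partner B to the LUMO of partner A at B3LYP-D3(BJ)/def2-SVP, 8.2 eV, is smaller than the gap from the HOMO of partner A to the LUMO of partner B at B3LYP-D3(BJ)/def2-SVP, 9.7 eV.

One definition is needed for the last questions: by bond order is meant the Wiberg bond order in the IAO basis, by charge the IAO charge, at B3LYP-D3(BJ)/def2-SVP. How much charge passes between the molecules? Partner A has taken up 0.03 e of charge at the transition state, and partner B has given up 0.03 e of charge at the transition state.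

Finally, where on the road does the saddle point stand? Take the bonds that form: C3-C2 has covered 36% of the way to its product bond order at the transition state, and H3-N5 has covered 61% of the way to its product bond order. Take the bonds that break: C3-H3 has covered 74% of the way to its product bond order, and N5-C2 has covered 42% of the way to its product bond order. On average the four forming and breaking bonds stand at 53% of their change in bond order, and the step has a synchronicity of 0.82 at the transition state. The blind forecast that the transition state would be central holds: the transition state is central.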